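`c1c(C(F)(F)F)[c:6]([Cl:5])nc(c1)N1CCN(CC1)C(=O)CCCc1cccs1.[n-:9]1cccn1`

The forecaster thought of C6 on seeing these structures: `c1c(C(F)(F)F)[c:6]([Cl:5])nc(c1)N1CCN(CC1)C(=O)CCCc1cccs1.[n-:9]1cccn1>>N1(C(=O)CCCc2cccs2)CCN(CC1)c1ccc(C(F)(F)F)[c:6](n1)-[n:9]1cccn1.[Cl-:5]`. The drawing shows an attack of an anionic nucleophile on an aromatic carbon that bears a halogen.

I read the drawing myself before anything else. C6 carries Cl5 and stands between the ring nitrogen and the carbon bearing the trifluoromethyl group. N9 is a nitrogen of the pyrazolide, and the formal negative charge sits there. C6-N9 forms. C6-Cl5 breaks. Now I follow the forecaster's reasoning, one step at a time.

The forecaster reasoned that the adjacent ring nitrogen could carry negative charge. It reasoned that the trifluoromethyl group should stabilise charge through induction. The piperazine nitrogen was expected to work against both by donating into the ring. The forecaster judged the pyrazolide a moderately weak nucleophile. It expected real bond formation before the ring could accept the charge. Chloride should be a good leaving group in the gas phase. The forecaster concluded that a long-lived addition intermediate was unlikely. The forecaster pictured a single concerted transition state, weighted somewhat toward addition. Bending the chlorine out of plane and disrupting the ring should cost energy. The forecaster argued that the binding of the anion would offset none of that cost. It argued that the gas phase would spare the anion any burden of desolvation. That is the forecast, and I commit to testing it item by item.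

Both energies and geometries come from OrbMol v2, a neural network potential. The scale is gas-phase electronic energy, from the two partners' complex.

How high is the climb? This step has a barrier of 17.4 kcal/mol. The blind forecast of 14.0 kcal/mol for the barrier turned out 3.4 kcal/mol too low. Across the whole step, the calculation returns a reaction energy of -27.6 kcal/mol, between the two end minima, where the products remain together as one complex. The start is one located arrangement of the partners, in one conformer, which need not be the lowest.

Next I go to the two changing bonds. Bond orders (Wiberg) and charges come from GFN2-xTB. The saddle point shows C6-N9 with a bond order of 0.42 at the saddle and C6-Cl5 with a bond order of 0.90.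

Now the lengths, and I take the new bond to nitrogen on its own. The product has C6-N9 at 1.41 Å at the path's product end. The computed saddle point shows C6-N9 of length 1.95 Å at the transition state. The forecast of 1.85 Å for C6-N9 was 0.10 Å too short.

I turn to the bond to chlorine. The reactant has C6-Cl5 measuring 1.75 Å at the start of the path. The saddle point has C6-Cl5 measuring 1.79 Å at the saddle point. The forecast of 2.05 Å for C6-Cl5 was 0.26 Å too long. The potential imitates ωB97M-V/def2-TZVPD. To match DFT on similar steps, the energy of the saddle point was lowered by three tenths of a kcal/mol.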